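Let us begin at the reactant end of the path, before any bond has started to change. You have the whole step in front of you as `CO[Si](OC)(OC)[C@:2]1(C)[CH:8]=[CH:3][CH2:7]1>>CO[Si](OC)(OC)/[C:2](C)=[CH:8]\[CH:3]=[CH2:7]`. As drawn, from left to right, this step is an electrocyclic ring opening of a cyclobutene.

What do you see on the left? The reactant holds a four-membered carbon ring with one double bond in it. Walk round that ring with me. C2 is bonded to C8, C8 is double-bonded to C3, C3 is bonded to C7, and C7 closes the ring back onto C2.

Which atoms carry what? C8 and C3 each carry one hydrogen, and C7 is a methylene carbon with two hydrogens. C2 carries no hydrogen at all. It bears a methyl group and a trimethoxysilyl group, whose silicon is bonded directly to C2 and carries the three methoxy groups. C2 is also drawn as a stereocentre. Note where these groups stand: both are on C2, an end of the bond that breaks, while C7, the other end, carries hydrogens alone. C8, the ring neighbour of C2, carries a single hydrogen.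

Now look at the right-hand side. What has become of the ring? It has opened: the four carbons now form an open chain running C2, C8, C3, C7, with a double bond at each end of it. C2 still bears its methyl group and its trimethoxysilyl group, and the double bond at C2 is drawn with a defined geometry. C7 is now a methylene end.

Which bonds change? Start with the one that goes: C2-C7 breaks. C2-C8 rises to a double bond. C3-C7 rises to a double bond. C8-C3 drops to a single bond. All of this happens among the same four carbons, and the methyl and trimethoxysilyl groups stay bonded to C2 throughout.

What share of its change has C2-C7 made by the time the path reaches the saddle point?

A bond's progress is the share made of its change in Wiberg bond order from end to end of the path; the energies, electronic, in the gas phase, at B3LYP-D3(BJ)/def2-SVP, count from the minimum at the reactant end of the path. The step has a barrier of 27.5 kcal/mol and a reaction energy of -10.8 kcal/mol. The saddle point has C2-C7 at 2.20 Å (bond order 0.56). 46%: so far the breaking bond has come at the saddle point; over 210 steps of the class, computed alike, the median is 45%, and the middle eight tenths run from 41% to 49%: this step lies inside that span. These steps split at their median reaction energy, -9.5 kcal/mol: the more downhill half has its saddle points at a median of 46%, the other half at 43%: 3 points apart, the more downhill half the further along, but step by step no tie bears it out (a correlation of +0.08 between reaction energy and progress): in this class the two halves do not part clearly; this step is of the more downhill half. Its class beside two others computed alike, in the order of their median reaction energies; each gives that median and the median of how far the bonds have come at the saddle points: 67 steps of the kind a diimide reduction of an alkyne: -89.5 kcal/mol, 15%; 209 steps of the kind a four-electron ring opening of a 2H-oxete: -27.6 kcal/mol, 48%; this step's own class, 210 steps: -9.5 kcal/mol, 45%. On a next step of this step's class allow for 4 points to either side of the class's median: eight of ten or more of its steps lie within that.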